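`CC(C)[N+:2]([B-:7](Cl)(Cl)[CH2:4][CH:9]=[CH2:1])=[CH2:8]`

Bonds to track: C1-C8 and C4-B7, in `CC(C)[N+:2]([B-:7](Cl)(Cl)[CH2:4][CH:9]=[CH2:1])=[CH2:8]>>CC(C)[N:2]([B:7](Cl)Cl)[CH2:8][CH2:1][CH:9]=[CH2:4]`. As drawn, from left to right, this step is a transfer of the allyl group from boron to the imine carbon within the adduct of an allylborane with an imine, over a ring of six, giving an aminoborane.

Reactant, reading the drawing: B7 carries a formal minus charge and four substituents, namely two chlorines, N2 and the allyl carbon C4. N2 carries the formal plus charge; besides B7 it bears an isopropyl group and is double-bonded to C8, a methylene end. The allyl group runs from C4, a methylene on boron, to C9, a methine, to C1, a terminal methylene double-bonded to C9. Note to self: from C8 the drawn connections run through N2, B7, C4 and C9 to C1, six atoms in an open chain, and the two ends of that chain are the atoms of the new bond. The changes: C1-C8 forms, C4-B7 breaks, C1-C9 drops to a single bond, C9-C4 rises to a double bond, and N2-C8 drops to a single bond. The product is an open-chain molecule with no formal charges. What is new in it: C8 is a methylene bound to N2 and C1, C4 is a terminal methylene double-bonded to C9, and B7 bears two chlorines and N2 alone.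

The two barriers are taken from the reactant at its lowest located minimum; one level serves throughout, B3LYP-D3(BJ)/def2-SVP, for geometries and harmonic frequencies too; free energies are for an ideal gas at 1 atm, 298.15 K; in this class one molecule passes through the saddle point. The transition state computed for this step is a boat. From electronic to Gibbs free energy a barrier adds three changes: zero-point energy, thermal enthalpy, and entropy times minus the temperature. A correction of +2.0 kcal/mol leads from this step's barrier of 15.5 kcal/mol in electronic energy to 17.5 kcal/mol in free energy. The corrections of 192 counted steps of the class have a median of +1.6 kcal/mol; four fifths lie from +1.0 kcal/mol to +2.4 kcal/mol; the step told here lies inside that range. For a further step of the class: its electronic barrier plus 1.6 kcal/mol, margin 0.8 kcal/mol: enough in at least four of five counted steps. The rule's answer for this step is 17.1 kcal/mol, the calculated barrier 17.5 kcal/mol; they part by 0.4 kcal/mol: inside the margin.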